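Which bonds have to be made and broken in `C[C@H:8]1[CH:7]=[C:2](C=O)[CH2:6][C:3](=O)[O:9]1>>C/[CH:8]=[CH:7]/[C:2](C=O)=[CH2:6].O=[C:3]=[O:9]`, and what sits at the reacting atoms? The step drawn here, read from left to right, is a retro-hetero-Diels-Alder loss of carbon dioxide from a 3,6-dihydro-2-pyranone to a diene. The bonds C6-C3 and C8-O9 have to break, and the list of bonds that form between atoms previously apart is empty. Four further bonds change as drawn: C6-C2 rises to a double bond, C7-C8 rises to a double bond, O9-C3 rises to a double bond, and C2-C7 drops to a single bond.

The reactant `C[C@H:8]1[CH:7]=[C:2](C=O)[CH2:6][C:3](=O)[O:9]1` is a six-membered ring of five carbons and one oxygen, read round as C2, C7, C8, O9, C3, C6. C3 is the carbonyl carbon of the cyclic ester: it bears a doubly bonded oxygen outside the ring and is joined to the ring oxygen O9 and to C6. O9 links C3 to C8. C8 is the stereocentre of the ring and bears a methyl group and one hydrogen. C7 bears one hydrogen and is doubly bonded to C2. C2 carries the formyl group, and C6, a methylene carbon with two hydrogens, stands between C2 and C3.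

The ring is gone in the products. The new diene `[CH2:6]=[C:2](C=O)/[CH:7]=[CH:8]/C` has a methylene end at C6, the formyl group still on C2, and a trans double bond at C7-C8, where C8 keeps its methyl group and is a stereocentre no longer. C3 and O9 now belong to `O=[C:3]=[O:9]`, in which C3 bears two doubly bonded oxygens.

Gas phase, electronic energies, barriers from the reactant at its lowest located minimum; the geometries come from B3LYP-D3(BJ)/def2-SVP. This step's barrier reads 39.1 kcal/mol at B3LYP/def2-SVP and 38.6 kcal/mol at B3LYP-D3(BJ)/def2-SVP, a move by -0.5 kcal/mol. The class's own record, 476 steps computed alike: a median move of -1.0 kcal/mol, eight of ten from -1.7 kcal/mol to -0.1 kcal/mol: this step lies inside that span. The barrier at B3LYP/def2-SVP with the class's median added came within 0.9 kcal/mol of the barrier at B3LYP-D3(BJ)/def2-SVP in eight of ten or more of these steps: allow for as much on a next step of the class. Held against this step: the sum, 38.1 kcal/mol, lies 0.5 kcal/mol from the barrier at B3LYP-D3(BJ)/def2-SVP, 38.6 kcal/mol: inside the allowance.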